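What happens to the atoms in this step between methanol and an aldehyde, and how high is its barrier?

Let us begin by reading the groups off the drawing: `[CH3:3][OH:9].C[C@H](c1ccccc1F)[CH:4]=[O:2]>>[CH2:3]=[O:9].C[C@H](c1ccccc1F)[CH2:4][OH:2]`. The step drawn here, read from left to right, is an uncatalysed transfer of two hydrogens from an alcohol to a carbonyl group.

The alcohol is methanol, `[CH3:3][OH:9]`. Its carbon, C3, bears three hydrogens, one of them named H3, and its oxygen, O9, bears the hydrogen H9. The carbonyl partner is an aldehyde, `C[C@@H]([CH:4]=[O:2])c1ccccc1F`. Its carbon, C4, bears one hydrogen of its own and is double-bonded to O2. The carbon next to C4 is a stereocentre. It carries a methyl group, a hydrogen and a benzene ring, and that ring has a fluorine on the carbon adjacent to the point of attachment. None of the bonds of these groups appears among the bonds that change.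

Now take the changes one side at a time. Two bonds break, both in methanol: H3-C3 and O9-H9. Two bonds form, both to the aldehyde: H3-C4 and H9-O2. Between the heavy atoms, C3-O9 rises to a double bond and C4-O2 drops to a single bond.

Methanol has become formaldehyde, `[CH2:3]=[O:9]`, in which C3 bears the two hydrogens left to it. The aldehyde has become the primary alcohol `C[C@@H]([CH2:4][OH:2])c1ccccc1F`: C4 now bears two hydrogens, the former H3 among them, and O2 bears the former H9 as a new hydroxyl group. The stereocentre is drawn alike on both sides.

Electronic energies in the gas phase, barriers from the separated molecules; both levels on geometries from B3LYP-D3(BJ)/def2-SVP. The barrier of this step: 26.1 kcal/mol at B3LYP/def2-SVP; 21.6 kcal/mol at B3LYP-D3(BJ)/def2-SVP; the move, -4.5 kcal/mol. The 75 steps of its class computed alike show -5.2 kcal/mol in the median for that change, eight of ten between -6.8 kcal/mol and -4.2 kcal/mol: this step lies inside that span. For a next step of this class computed alike: add the class's median to the barrier at B3LYP/def2-SVP and allow for 1.6 kcal/mol: in eight of ten or more of these steps the sum lay that near the barrier at B3LYP-D3(BJ)/def2-SVP. For this step the sum is 20.9 kcal/mol and the barrier at B3LYP-D3(BJ)/def2-SVP 21.6 kcal/mol: 0.7 kcal/mol apart, within the allowance; with nothing added the two barriers lie 4.5 kcal/mol apart; this step is one of the 75 steps counted. On the same geometries the more reliable ωB97M-V/def2-TZVP gives this step a barrier of 30.2 kcal/mol.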